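`N[C:8]1(/[C:9]([OH:2])=[CH:7]\O)CC1`

The bond to be made is C8-C7 and the bond to be broken is C8-C9 in the reaction `N[C:8]1(/[C:9]([OH:2])=[CH:7]\O)CC1>>[H]/[O+:2]=[C-:9]/[CH:7](O)[C:8]1(N)CC1`. The bonds that change in this step: a carbon-carbon bond forms, a carbon-carbon bond breaks, a carbon-oxygen single bond becomes a double bond and a carbon-carbon double bond becomes a single bond; the members of its class, steps that start from one molecule, drawn from a public data set and recomputed here, share this pattern. In the steps of one class the same bonds change and the same ones share an atom; the members have at most 10 non-hydrogen atoms. The reactant is an enediol carried on a cyclopropane ring. C8 is one atom of that three-membered ring, whose other two members are methylene groups, and it bears an amino group as well as its link to C9. C9 holds the hydroxyl oxygen O2 and is joined by a double bond to C7, which bears a second hydroxyl group and one hydrogen. The two changes named at the outset hand the ring carbon C8 from C9 to its neighbour C7. C9-C7 drops to a single bond, and C9-O2 rises to a double bond. At the saddle point C7, C8 and C9 form a ring of three atoms, and O2 lies outside it. In the product C7 carries four single bonds, one of them the new link to the cyclopropane ring, and C9 has only two neighbours, C7 and O2. The product is drawn with a formal positive charge on O2, which bears a hydrogen, and a formal negative charge on C9. The two barriers told here count from the minimum at the reactant end of the path; in this class one molecule passes through the saddle point; all at B3LYP-D3(BJ)/def2-SVP in the gas phase, the geometries and harmonic frequencies too. The zero-point energy is the vibrational energy left at absolute zero; the saddle point's share less the starting point's is added to the electronic barrier. This step has an electronic barrier of 68.5 kcal/mol; with zero-point energy it stands at 66.8 kcal/mol: a correction of -1.7 kcal/mol. 65 steps of the class are counted: their median correction is -1.9 kcal/mol, and four of five run from -2.5 kcal/mol to -1.4 kcal/mol; this step's correction lies inside that range. To estimate a further step of this class, take 1.9 kcal/mol off its electronic barrier and expect to be within 0.6 kcal/mol, as for at least four in five counted steps. Tried on this step: 68.5 kcal/mol with 1.9 kcal/mol taken off comes to 66.6 kcal/mol; the calculation gives 66.8 kcal/mol: 0.2 kcal/mol off, inside the margin.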